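In the reaction `C=[C:1]1N=[CH:6][O:7][C:8]1=O>>O=[C:8]=[O:7].C=[C:1]1N=[CH:6]1` the reactant is a ring of five atoms: C1, one nitrogen, C6, O7 and C8. C1 bears a methylene group through a double bond and is bonded to the ring nitrogen and to C8. C6 bears one hydrogen, is joined to the ring nitrogen by a double bond and is bonded to O7. C8 bears a carbonyl oxygen and, with O7, makes up an ester group within the ring. A class here gathers steps in which the same bonds change; in this step a carbon-carbon bond forms, a carbon-carbon bond breaks, a carbon-oxygen bond breaks and a carbon-oxygen single bond becomes a double bond; its fellow members are steps that start from one molecule, from two public data sets, recomputed here. In the steps of one class the same bonds change and the same ones share an atom; the members have at most 10 non-hydrogen atoms.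

The two ring bonds that tie the ester group to the remaining atoms are C8-C1 and C6-O7. C8-C1 breaks and C6-O7 breaks in this step. The ester group thereby becomes carbon dioxide, `O=[C:8]=[O:7]`, in which C8-O7 rises to a double bond, and C8 now bears two double bonds to oxygen. In the reactant, C1 and C6 have no bond to each other, and the ring nitrogen lies between them. C1-C6 forms and closes a new ring of three atoms, C1, C6 and the nitrogen, in the second product, `C=[C:1]1[CH:6]=N1`. C1 now bears C6 in place of C8, and C6 bears C1 in place of O7. At the saddle point the reacting atoms C1, C8, O7 and C6 form a ring of four atoms.

Measured from the minimum at the reactant end of the path, the two barriers share one level, B3LYP-D3(BJ)/def2-SVP, which also gave geometries and harmonic frequencies; the gas counts as ideal, 1 atm, 298.15 K; in this class one molecule passes through the saddle point. To reach a free energy of activation the electronic barrier is corrected for zero-point energy, for thermal enthalpy and, through minus the temperature times its change, for entropy. This step's barrier goes from 93.6 kcal/mol in electronic energy to 88.3 kcal/mol in free energy: by -5.3 kcal/mol. One molecule keeps its translation and nearly all its rotation: the entropy term alone comes to -1.3 kcal/mol. In the 101 steps counted for this class the median correction is -2.6 kcal/mol, four in five from -4.7 kcal/mol to -1.3 kcal/mol; this step's correction lies under that range. For a further step of the class: its electronic barrier less 2.6 kcal/mol, margin 2.1 kcal/mol: enough in at least four of five counted steps. Checked on this step itself: 91.0 kcal/mol from the rule, 88.3 kcal/mol from the calculation, a distance of 2.7 kcal/mol, outside the margin.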